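Which bonds change in the step `C[C:4](C)=[S+:6][O-:3].C[C:8]#[C:9]c1ccoc1>>C[C:4]1(C)[S:6][O:3][C:9](c2ccoc2)=[C:8]1C`, and what stands at the reacting atoms?

Two bonds have to be made, C4-C8 and O3-C9; C4-S6 drops to a single bond and C8-C9 drops to a double bond. The step drawn here, read from left to right, is a 1,3-dipolar cycloaddition of a sulfine (a thiocarbonyl oxide) to an alkyne. The sulfine `C[C:4](C)=[S+:6][O-:3]` supplies three ring atoms: C4 carries two methyl groups and is double-bonded to S6, which bears the formal positive charge, and S6 is bonded to O3, which bears the formal negative charge. The alkyne `C[C:8]#[C:9]c1ccoc1` supplies two: C8 carries a methyl group, and C9 carries a furan ring, attached through a ring carbon that is one atom removed from the ring oxygen. The product `C[C:8]1=[C:9](c2ccoc2)[O:3][S:6][C:4]1(C)C` is a five-membered ring running C4, S6, O3, C9, C8, and it carries no formal charge. O3 ends up on the furan-bearing carbon C9, and C4 on the methyl-bearing carbon C8. In the product, C4 has four single bonds, to its two methyl groups, S6 and C8, and the ring's carbon-carbon double bond has the methyl group on C8 and the furan ring on C9 as its substituents.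

By reaction energy is meant the difference between the separate, relaxed molecules of the two sides; the geometries come from B3LYP-D3(BJ)/def2-SVP and stay the same at both levels; the energies are electronic, in the gas phase. From B3LYP-D3(BJ)/def2-SVP to B3LYP-D3(BJ)/def2-TZVP this step's reaction energy goes from -54.9 kcal/mol to -36.8 kcal/mol; the shift is +18.1 kcal/mol. In this class, with 679 steps counted, the same change of level shifts the reaction energy by +19.0 kcal/mol in the median, by +17.7 kcal/mol to +20.7 kcal/mol in eight of ten; this step is among those counted and lies inside that span. For a further step of this class, the estimate of the reaction energy at B3LYP-D3(BJ)/def2-TZVP is the value at B3LYP-D3(BJ)/def2-SVP plus 19.0 kcal/mol; the margin is 1.7 kcal/mol, that span's farthest reach from its median; it is the shift's spread that the margin measures: how near either level comes to the true value is another matter. For this step the rule yields -54.9 kcal/mol plus 19.0 kcal/mol, that is -35.9 kcal/mol; the calculation at B3LYP-D3(BJ)/def2-TZVP has -36.8 kcal/mol; the difference, 0.9 kcal/mol, is inside the margin.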